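`CC1=C(C[C:4](c2sccc2Br)=[O:1])C(=O)c2ccccc2C1=O.[RuH2:5]<-1<-2(<-[NH:6](CC[P]1(C)C)CC[P]2(C)C)<-[C-]#[O+]`

A: Our organic partner is a ketone. Its carbonyl carbon C4 holds O1, a bromothienyl group and a methylene that leads to a methyl-bearing naphthoquinone. Where is it bound?

B: Here is the step, with the ruthenium complex beside the ketone: `CC1=C(C[C:4](c2sccc2Br)=[O:1])C(=O)c2ccccc2C1=O.[RuH2:5]<-1<-2(<-[NH:6](CC[P]1(C)C)CC[P]2(C)C)<-[C-]#[O+]>>CC1=C(C[C@@H:4](c2sccc2Br)[O-:1])C(=O)c2ccccc2C1=O.[RuH+:5]<-1<-2(<-[P](C)(CC[NH:6]1CC[P]2(C)C)C)<-[C-]#[O+]`. At the start the two drawn molecules form one complex. A neural network potential named OrbMol v2 yielded the structures and energies. The thienyl ring joins C4 at the carbon next to sulphur, and bromine sits on the neighbouring ring carbon. The naphthoquinone keeps both of its ring carbonyls from start to end.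

A: What sits on the metal?

B: The ligands on Ru5 at the start include carbon monoxide and an amine pincer with two dimethylphosphino arms. Ru5 also holds H5 and another hydride, and N6, the amine nitrogen of the pincer, carries H6.

A: Which atoms take part?

B: As drawn, C4-H5 forms, and Ru5-H5 breaks. The step is a hydride transfer from ruthenium to a carbonyl carbon, which gives an ion pair. After the step C4 holds O1, the former H5, the bromothienyl group and the methylene. The drawing puts the negative charge on O1 and the positive charge on Ru5.

A: The drawing leaves the shape open. How far is H5 from C4 in the transition structure, and how far from Ru5?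

B: At the saddle point C4-H5 reads 1.73 Å. Ru5-H5 is 1.76 Å at the transition state. The angle Ru5-H5-C4 measures 145° in the transition state.

A: How long are C4-O1 and Ru5-N6 at that point?

B: At the transition state O1-C4 stands at 1.24 Å. At the transition state Ru5-N6 comes to 2.18 Å.

A: What does H6 on N6 reach for at the saddle point?

B: O1···H6 reads 1.82 Å at the saddle. At the transition state N6-H6 reads 1.03 Å. The angle N6-H6-O1 measures 156° in the transition state.

A: How long are the bonds before the step and after the step?

B: Bond lengths at the start and the end are left out, as too few were checked.

A: What holds the partners together after the step, and where does H5 stay?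

B: The step ends at an ion pair, in which O1 is held by H6 on N6. At the end H5 still bridges to Ru5, a contact that is not drawn. The pincer, the carbon monoxide and the other hydride all stay on Ru5 in the drawing.

A: And the energies?

B: OrbMol v2 aims to copy ωB97M-V/def2-TZVPD, and a small network trained at this level on similar steps corrected the electronic energies. The electronic energies include no zero-point energy, while a hydrogen moves in this step. Gas-phase electronic energy is meant, counted from the starting form. The step has a 2.2 kcal/mol barrier. The start is one located arrangement of the partners, in one conformer, which need not be the lowest.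

A: Where does the step end, and how firm are these figures?

B: The step ends 7.0 kcal/mol below its start and has a return barrier of 9.2 kcal/mol. In one direction, forward or back, the barrier lies near the method's error.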